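Nothing is taken on trust here, so begin where every bond is still as drawn. The reactant is `[H]/[O+]=[C-:2]\[O:3][C:9](C)(O)[CH:5](C)C`. A carbon, C2, carries a formal negative charge beside a protonated oxygen with a formal positive charge, and it is tied through O3 to C9. C9 bears a methyl group, a hydroxyl group and C5. C5 bears two methyl groups and the hydrogen H5. The products are `O[CH:2]=[O:3]` and `C[C:9](O)=[C:5](C)C`.

What has to happen can be read from these drawings. C2-H5 forms. C5-H5 breaks. C9-O3 breaks. C2-O3 rises to a double bond, C9-C5 rises to a double bond, and the bond from C2 to the protonated oxygen drops to a single bond. The reacting atoms C2, O3, C9, C5 and H5 close a ring of five atoms at the transition state.

The drawings leave several things open. Do the three bonds that form or break change in one go, or does one of them move apart from the others? Where on the path does the transition state lie? How high is the barrier? Each question needs a number or a computed fact, and two conventions must be fixed beforehand. On the bonds, by bond order is meant the Wiberg bond order in the IAO basis, by charge the IAO charge. On the energies, energies are given in electronic energy at B3LYP-D3(BJ)/def2-SVP in the gas phase, unless something else is named, and a barrier is counted from the minimum at the reactant end of the path.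

Now walk along the path. At a point near the reactant end, the things to check are the distance from H5 to C2, the hold of C5 on H5, and the link from C9 to O3: 23% into the stretch of the path in which the bonds change, the electronic energy at B3LYP-D3(BJ)/def2-SVP in the gas phase stands at 13.3 kcal/mol above the minimum at the reactant end of the path; C2-H5 is 1.95 Å long (bond order 0.08), C5-H5 is 1.11 Å long (0.83), C9-O3 is 1.69 Å long (0.66).

Which of the bonds moves when? For the link between C9 and O3 against the new bond to hydrogen, the calculation finds that along the path C9-O3 changes before C2-H5. Against the old bond to hydrogen, along the path C9-O3 changes before C5-H5. A position can be put on this, for C9-O3 is half changed at 50% of the stretch of the path in which the bonds change. What of the two bonds that H5 takes part in? Here along the path C5-H5 and C2-H5 change together.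

Does this sequence split the path into separate parts? In the computed path, along the path the bonds change in one stage.

Where is the top? According to the calculation, the transition state lies at 67% of the stretch of the path in which the bonds change. How high is it? The path's own answer is a 19.4 kcal/mol barrier in electronic energy above the minimum at the reactant end of the path at B3LYP-D3(BJ)/def2-SVP in the gas phase. A sceptic asks whether a second treatment of the same geometries gives the same height, and it returns a 27.1 kcal/mol barrier in electronic energy above the minimum at the reactant end of the path at ωB97M-V/def2-TZVP//B3LYP-D3(BJ)/def2-SVP in the gas phase.

What remains is the far side of the top. The same three bonds are to be looked at again close to the product end, with the energy beside them: 98% into the stretch of the path in which the bonds change, the electronic energy at B3LYP-D3(BJ)/def2-SVP in the gas phase stands at 6.2 kcal/mol below the minimum at the reactant end of the path; C2-H5 is 1.12 Å long (bond order 0.84), C5-H5 is 1.96 Å long (0.06), C9-O3 is 2.29 Å long (0.05).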